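The ring of atoms in which the bonds change is assembled from two molecules, and the drawn reaction names them: `Br[C:9]([CH:3]=[CH2:6])=[CH2:1].CC(C)(C)[C:4](c1ccccc1)=[S:2]>>CC(C)(C)[C@:4]1(c2ccccc2)[CH2:1][C:9](Br)=[CH:3][CH2:6][S:2]1`. At the saddle point this ring holds six reacting atoms, which run in the order C1, C9, C3, C6, S2, C4. The transition state is endo, with phenyl as the reference group. Bromine stands on C9, and phenyl and tert-butyl stand on C4.

As drawn, from left to right, this step is a hetero-Diels-Alder reaction of a diene with a thiocarbonyl compound.

Which bonds must change on the way from left to right? Two bonds form: C1-C4 and C6-S2. C4-S2 drops to a single bond, and C1-C9 and C3-C6 each drop to a single bond as well. C9-C3 rises to a double bond, and the bromine remains on C9 in the drawn product.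

Where do the structures come from? The saddle point and the minima on both sides were optimised at B3LYP-D3(BJ)/def2-SVP, and every other level in this text is a single point on those structures. That leaves two open questions. How far does the barrier of this one saddle point differ from level to level? And how far does the reaction energy differ?

Throughout, energies are given in electronic energy at B3LYP-D3(BJ)/def2-SVP in the gas phase and a barrier is counted from the separated molecules, unless something else is named.

What does the first single point do to the barrier? Set against B3LYP-D3(BJ)/def2-SVP, B3LYP-D3(BJ)/6-31G(d)//B3LYP-D3(BJ)/def2-SVP moves the barrier, counted from the separated molecules, by 0.4 kcal/mol: the two values count as about the same; both barriers are in electronic energy in the gas phase.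

And the next one, with another basis set? Set against B3LYP-D3(BJ)/def2-SVP, B3LYP-D3(BJ)/def2-TZVP//B3LYP-D3(BJ)/def2-SVP raises the barrier, counted from the separated molecules, by 3.9 kcal/mol; both barriers are in electronic energy in the gas phase.

Then comes a level with a different functional and a different basis set. Set against B3LYP-D3(BJ)/def2-SVP, M06-2X/6-31G(d)//B3LYP-D3(BJ)/def2-SVP raises the barrier, counted from the separated molecules, by 4.2 kcal/mol; both barriers are in electronic energy in the gas phase.

Two levels remain, and they share a functional with each other. For the first of them, set against B3LYP-D3(BJ)/def2-SVP, PBE0-D3(BJ)/def2-SVP//B3LYP-D3(BJ)/def2-SVP lowers the barrier, counted from the separated molecules, by 1.2 kcal/mol; both barriers are in electronic energy in the gas phase. For the second, set against B3LYP-D3(BJ)/def2-SVP, PBE0-D3(BJ)/def2-TZVP//B3LYP-D3(BJ)/def2-SVP raises the barrier, counted from the separated molecules, by 1.9 kcal/mol; both barriers are in electronic energy in the gas phase.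

How high is the barrier itself at each level? In the order of the shifts, headed by the level of the optimisation, one set of structures, the saddle point and the minima on both sides as optimised at B3LYP-D3(BJ)/def2-SVP, gives a barrier in electronic energy above the separated molecules in the gas phase of 8.9 kcal/mol at B3LYP-D3(BJ)/def2-SVP, 9.3 kcal/mol at B3LYP-D3(BJ)/6-31G(d), 12.8 kcal/mol at B3LYP-D3(BJ)/def2-TZVP, 13.1 kcal/mol at M06-2X/6-31G(d), 7.7 kcal/mol at PBE0-D3(BJ)/def2-SVP and 10.8 kcal/mol at PBE0-D3(BJ)/def2-TZVP.

What separates the two sides of the drawn reaction? At the level of the optimisation, the calculation arrives at a reaction energy of -38.4 kcal/mol at B3LYP-D3(BJ)/def2-SVP in the gas phase, in electronic energy, between the separate, relaxed molecules of the two sides. The first two single points come to a reaction energy of -37.4 kcal/mol at B3LYP-D3(BJ)/6-31G(d)//B3LYP-D3(BJ)/def2-SVP in the gas phase, in electronic energy, between the separate, relaxed molecules of the two sides and a reaction energy of -32.2 kcal/mol at B3LYP-D3(BJ)/def2-TZVP//B3LYP-D3(BJ)/def2-SVP in the gas phase, in electronic energy, between the separate, relaxed molecules of the two sides. Next stand a reaction energy of -42.7 kcal/mol at M06-2X/6-31G(d)//B3LYP-D3(BJ)/def2-SVP in the gas phase, in electronic energy, between the separate, relaxed molecules of the two sides and a reaction energy of -48.1 kcal/mol at PBE0-D3(BJ)/def2-SVP//B3LYP-D3(BJ)/def2-SVP in the gas phase, in electronic energy, between the separate, relaxed molecules of the two sides. The final single point brings a reaction energy of -43.2 kcal/mol at PBE0-D3(BJ)/def2-TZVP//B3LYP-D3(BJ)/def2-SVP in the gas phase, in electronic energy, between the separate, relaxed molecules of the two sides.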